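Two bonds have to be made in `Cl[C:9]([CH:5]=[CH2:7])=[CH2:6].C[C:4](C)=[CH:3]C(=O)C(F)(F)F>>C[C:4]1(C)[CH2:6][C:9](Cl)=[CH:5][CH2:7][C@@H:3]1C(=O)C(F)(F)F`: C7-C3 and C6-C4. What else changes in the drawing? C5-C9 rises to a double bond, while C7-C5, C9-C6 and C3-C4 each drop to a single bond. C9 carries the chlorine, C3 the trifluoroacetyl group and C4 two methyl groups. The drawn product has a ring of six carbons: C3, C4, C6, C9, C5 and C7.

The step drawn here, read from left to right, is a Diels-Alder reaction.

Where does the geometry of the step come from? The saddle point and the minima on both sides were optimised at B3LYP-D3(BJ)/def2-SVP. At the saddle point the reacting atoms form a ring of six atoms, and its shape is endo, with the trifluoroacetyl carbonyl group s-cis to the C3-C4 double bond. Every other level in this text is a single point on those same geometries.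

How high is the saddle point, and what does the step release or cost from one side to the other? The setting, unless another is named: electronic energy, B3LYP-D3(BJ)/def2-SVP, the gas phase, with a barrier measured from the separated molecules. For the climb, the calculation gives a barrier of 12.3 kcal/mol in electronic energy above the separated molecules at B3LYP-D3(BJ)/def2-SVP in the gas phase. Between the two sides of the drawing stands a -40.7 kcal/mol reaction energy in electronic energy between the separate, relaxed molecules of the two sides at B3LYP-D3(BJ)/def2-SVP in the gas phase.

What becomes of these two numbers at M06-2X/6-31G(d)? Single points on those geometries yield a barrier of 15.2 kcal/mol in electronic energy above the separated molecules at M06-2X/6-31G(d)//B3LYP-D3(BJ)/def2-SVP in the gas phase. For the two sides of the step, they yield a -48.3 kcal/mol reaction energy in electronic energy between the separate, relaxed molecules of the two sides at M06-2X/6-31G(d)//B3LYP-D3(BJ)/def2-SVP in the gas phase. Going from B3LYP-D3(BJ)/def2-SVP to M06-2X/6-31G(d)//B3LYP-D3(BJ)/def2-SVP, in electronic energy in the gas phase, raises the barrier, counted from the separated molecules, by 2.9 kcal/mol.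

One level remains, with another name and another basis set: what does ωB97X-D/def2-TZVP make of the same structures? On the same geometries, the climb comes out as a barrier of 20.5 kcal/mol in electronic energy above the separated molecules at ωB97X-D/def2-TZVP//B3LYP-D3(BJ)/def2-SVP in the gas phase. The two sides of the step stand apart by a -42.2 kcal/mol reaction energy in electronic energy between the separate, relaxed molecules of the two sides at ωB97X-D/def2-TZVP//B3LYP-D3(BJ)/def2-SVP in the gas phase. Going from B3LYP-D3(BJ)/def2-SVP to ωB97X-D/def2-TZVP//B3LYP-D3(BJ)/def2-SVP, in electronic energy in the gas phase, raises the barrier, counted from the separated molecules, by 8.2 kcal/mol.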